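I begin with the neighbours of the moving bond in this molecule: `CC(C)(C)c1nn(CCCO)c2c1N=C(c1cc[c:1]([O:7]C)[c:6](-[c:9]3[c:8]([O:2]C)ccc[cH:10]3)[cH:5]1)CNC2=O`

C9-C6 joins one benzene ring to another. Around C9-C6, C10 bears a hydrogen, C8 bears a methoxy group, C5 bears a hydrogen and C1 bears a methoxy group. I have my axis. The motion is a rotation around the bond between two aromatic rings, by way of the flat form. At the top C8 faces C5 and C10 faces C1. The far end holds fused rings, a tert-butyl group and a hydroxypropyl chain. I set that part aside for now. A neural network potential named OrbMol v2 provided the energies and coordinates.

The forecaster saw a doubly ortho-substituted biaryl in which no oxygen had to meet another oxygen, leaving two oxygen-to-hydrogen contacts as the source of the barrier; it mistakenly added the ordinary strain on a hydrogen side, though neither edge sets hydrogen against hydrogen in this passage. It judged oxygen a compact neighbour, able to keep its methyl turned away from the other ring, and it thought the facing hydrogen even weakly attractive. It reckoned the rings could ease the passage by splaying the central angles outward and stretching the central bond a little, while flatness won back some conjugation, helped by the methoxy on C1 feeding the imine para to it. The imine-bearing carbon beside C5 seemed to press on H5 only a little, and the distant diazepine and alkyl groups seemed not to matter. It placed the barrier as moderate, above a doubly fluorinated biaryl and a little under a doubly methylated one. For the start it pictured the rings well turned apart, short of a right angle, as some conjugation survived.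

Now the calculation. I take the geometry first. The twist about C9-C6 is about 55° at the outset, 1° at the top and about 55° at the finish. On the twist at the start the forecaster gave 58°, which is about 3° too wide. Next I watch the contacts. Where C8 passes C5, O2···H5 closes to 1.90 Å at the top. On the edge where C10 faces C1, the closest contact at the top is H10···O7 at 1.93 Å. Then I check the frame. At the top the angle C8-C9-C6 comes to 125°; it is 121° at the outset and 121° at the finish. At the top C9-C6 stands at 1.51 Å; it is 1.49 Å at the outset and 1.49 Å at the finish. I pause here. The potential mimics ωB97M-V/def2-TZVPD. I turn to the energy. Values are gas-phase electronic energy, measured from the starting form, unless noted. I read a barrier of 9.8 kcal/mol in electronic energy. The path began from a single initial conformer. For the barrier in electronic energy the forecast came to 7.2 kcal/mol, 2.6 kcal/mol too low. Beside it I write a barrier of 11.0 kcal/mol in free energy at 298 K, low modes after Grimme. The end lies at 0.0 kcal/mol in electronic energy against the start, which counts as level. The free energy of the step at 298 K comes to 0.0 kcal/mol. One limit stays on my page. The passage with C8 facing C1 was not computed.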